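The bonds to be made and broken carry their atom labels in the reaction `C[C:6](O)=[O:1].C=[C:2](C)[CH2:3][OH:8]>>[O:8]=[CH2:3].C=[C:2](C)[C:6](C)(O)[OH:1]`. The steps of one class all share one pattern of changing bonds between the same elements; in this step a carbon-carbon bond forms, a hydrogen-oxygen bond forms, a carbon-carbon bond breaks, a hydrogen-oxygen bond breaks, a carbon-oxygen single bond becomes a double bond and a carbon-oxygen double bond becomes a single bond; the members are steps that start from two molecules, taken from a public data set and computed anew. The sorting looks at the changing bonds and at which of them share an atom, at nothing beyond in the molecules; the members hold up to 10 non-hydrogen atoms. One partner, acetic acid, carries at its carbonyl carbon C6 a methyl group, a hydroxyl group and the doubly bonded oxygen O1. The other partner, methallyl alcohol, has at C2 an alkene carbon that bears a terminal methylene group and a methyl group and is singly bonded to the methylene carbon C3; C3 carries the hydroxyl oxygen O8, and O8 carries the hydrogen H8. On the carbon side, C3-C2 breaks and the new bond C2-C6 joins the two molecules. On the hydrogen side, O8-H8 breaks and the new bond H8-O1 forms. C3-O8 rises to a double bond, and C6-O1 drops to a single bond. At the saddle point the reacting atoms C2, C3, O8, H8, O1 and C6 form a ring of six atoms. The products are formaldehyde, made up of C3 and O8, and a molecule in which C6 now bears its methyl group, two hydroxyl groups and the alkene carbon C2. On geometries from B3LYP-D3(BJ)/def2-SVP throughout: electronic energies in the gas phase, with barriers from the separated molecules. Between B3LYP/def2-SVP and B3LYP-D3(BJ)/def2-SVP this step's barrier moves by -8.2 kcal/mol: from 68.0 kcal/mol to 59.8 kcal/mol. Over 119 steps of the class, computed alike, that change has a median of -6.4 kcal/mol; its middle eight tenths run from -8.1 kcal/mol to -5.0 kcal/mol: this step lies under the lower end of that span. Take the barrier at B3LYP/def2-SVP of a next step computed alike and add the median of its class; the barrier at B3LYP-D3(BJ)/def2-SVP should lie within 1.7 kcal/mol of that: eight of ten or more of the counted steps lay inside. With nothing added this step's barriers at B3LYP/def2-SVP and at B3LYP-D3(BJ)/def2-SVP lie 8.2 kcal/mol apart; with the median added the sum reads 61.6 kcal/mol and misses by 1.8 kcal/mol: outside the allowance. This step belongs to the 119 steps counted.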